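What sits on the reacting atoms? The drawing has to answer that first: `Cl[C:9]([CH:8]=[CH2:2])=[CH2:6].c1cncc(C[CH:7]=[O:3])c1>>Cl[C:9]1=[CH:8][CH2:2][C@H:7](Cc2cccnc2)[O:3][CH2:6]1`. C9 carries the chlorine and is bonded to C8 and C6, while C2 and C6 are methylene ends. C7 is the aldehyde carbon, double-bonded to O3 and joined to a methylene group that leads to the pyridine ring. As drawn, from left to right, this step is a hetero-Diels-Alder reaction of a diene with a heterodienophile.

What has to change? C2-C7 forms and C6-O3 forms, and a six-membered ring closes with O3 in it. C8-C9 rises to a double bond, while C2-C8, C9-C6 and C7-O3 each drop to a single bond. The calculated path is endo.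

What could be assumed before any calculation? The forecaster reasoned that a carbonyl group was a poor partner for a simple diene. The forecaster judged that the chlorine would neither activate nor deactivate the diene much. The forecaster thought that the pyridine ring would be too far away to conjugate with the aldehyde carbonyl. The forecaster reasoned that energy would be released because two pi bonds would be traded for two sigma bonds. The forecaster reasoned that the strong carbonyl pi bond would keep that release below the all-carbon case.

How high is the saddle point, then? A number needs a convention: what follows is electronic energy at ωB97M-V/def2-TZVP on geometries from B3LYP-D3(BJ)/def2-SVP in the gas phase, with each barrier counted from the separated molecules, wherever nothing else is named. The calculation arrives at a barrier of 25.0 kcal/mol above the separated molecules, in electronic energy at ωB97M-V/def2-TZVP//B3LYP-D3(BJ)/def2-SVP in the gas phase. On the height of this saddle point, the blind forecast of 31.0 kcal/mol for the barrier in electronic energy above the separated molecules at ωB97M-V/def2-TZVP//B3LYP-D3(BJ)/def2-SVP in the gas phase lies 6.0 kcal/mol over the calculated value.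

Is bare electronic energy the right quantity to quote? Zero-point energy is the vibrational energy that a molecule keeps even at absolute zero. That term brings a barrier of 27.2 kcal/mol above the separated molecules, in electronic energy with zero-point energy at ωB97M-V/def2-TZVP//B3LYP-D3(BJ)/def2-SVP in the gas phase. Next comes a barrier of 26.1 kcal/mol above the separated molecules, in enthalpy at ωB97M-V/def2-TZVP//B3LYP-D3(BJ)/def2-SVP in the gas phase. Free energy then gives a barrier of 41.7 kcal/mol above the separated molecules, in free energy (harmonic, 1 atm) at ωB97M-V/def2-TZVP//B3LYP-D3(BJ)/def2-SVP in the gas phase. The treatment of the low modes is one choice within it, and it leads to a barrier of 42.0 kcal/mol above the separated molecules, in free energy (low modes after Grimme, 1 atm) at ωB97M-V/def2-TZVP//B3LYP-D3(BJ)/def2-SVP in the gas phase. The standard state is another choice, which brings a barrier of 39.8 kcal/mol above the separated molecules, in free energy (harmonic, 1 M) at ωB97M-V/def2-TZVP//B3LYP-D3(BJ)/def2-SVP in the gas phase and a barrier of 40.1 kcal/mol above the separated molecules, in free energy (low modes after Grimme, 1 M) at ωB97M-V/def2-TZVP//B3LYP-D3(BJ)/def2-SVP in the gas phase.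

What if the method is questioned, with the geometries left alone? With the saddle point and the minima on both sides kept as optimised at B3LYP-D3(BJ)/def2-SVP, the barrier in electronic energy above the separated molecules in the gas phase comes to 17.4 kcal/mol at B3LYP-D3(BJ)/def2-SVP, 22.6 kcal/mol at B3LYP-D3(BJ)/def2-TZVP, 21.6 kcal/mol at ωB97X-D/def2-SVP, 26.2 kcal/mol at ωB97X-D/def2-TZVP and 25.0 kcal/mol at ωB97M-V/def2-TZVP. And each change on its own? Going from B3LYP-D3(BJ)/def2-SVP to B3LYP-D3(BJ)/def2-TZVP//B3LYP-D3(BJ)/def2-SVP, in electronic energy in the gas phase, raises the barrier, counted from the separated molecules, by 5.2 kcal/mol. For the functional, going from B3LYP-D3(BJ)/def2-SVP to ωB97X-D/def2-SVP//B3LYP-D3(BJ)/def2-SVP, in electronic energy in the gas phase, raises the barrier, counted from the separated molecules, by 4.2 kcal/mol. With functional and basis both changed, going from B3LYP-D3(BJ)/def2-SVP to ωB97X-D/def2-TZVP//B3LYP-D3(BJ)/def2-SVP, in electronic energy in the gas phase, raises the barrier, counted from the separated molecules, by 8.8 kcal/mol.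

Where does the step lead? The path ends with a reaction energy of -20.3 kcal/mol between the minima at the two ends of the path, in electronic energy at ωB97M-V/def2-TZVP//B3LYP-D3(BJ)/def2-SVP in the gas phase. Its counterpart is a reaction energy of -19.5 kcal/mol between the minima at the two ends of the path, in electronic energy at B3LYP-D3(BJ)/def2-SVP in the gas phase. The free molecules show a reaction energy of -29.7 kcal/mol between the separate, relaxed molecules of the two sides, in electronic energy at ωB97M-V/def2-TZVP//B3LYP-D3(BJ)/def2-SVP in the gas phase. The blind forecast of -24.0 kcal/mol for the reaction energy in electronic energy between the separate, relaxed molecules of the two sides at ωB97M-V/def2-TZVP//B3LYP-D3(BJ)/def2-SVP in the gas phase lies 5.7 kcal/mol over the calculated value.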